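`[CH:8]#[N+:9][S-:3].N#CCOC(=O)[CH:4]=[CH2:1]`

Which bonds have to be made? C8-C1 and S3-C4, as you can read off the reaction: `[CH:8]#[N+:9][S-:3].N#CCOC(=O)[CH:4]=[CH2:1]>>N#CCOC(=O)[C@@H:4]1[S:3][N:9]=[CH:8][CH2:1]1`. As drawn, from left to right, this step is a 1,3-dipolar cycloaddition of a nitrile sulfide to an alkene. What do you have on the left? The first molecule is the nitrile sulfide, a chain of three heavy atoms: C8, which carries one hydrogen, is triply bonded to N9, and N9 is singly bonded to S3. N9 bears the formal positive charge and S3 the formal negative one. The second molecule is the alkene: C1 is its methylene end, doubly bonded to C4, and C4 carries one hydrogen and an ester group. The ester oxygen holds a methylene group with a cyano group on it. And on the right? You have one molecule, and it contains a five-membered ring. Go round it from C4: S3, N9, C8, C1, and back to C4. Which bonds are gone? Among the atoms, no connection is cut. C1-C4 drops to a single bond, and C8-N9, triple on the left, is a double bond on the right. The formal charges on N9 and S3 are gone. C4 now bears S3, C1, its hydrogen and the ester group, and the product is drawn with one configuration at this carbon. Reaction energies are differences between the separate, relaxed molecules of the two sides; one set of geometries, optimised at B3LYP-D3(BJ)/def2-SVP, serves both levels; all energies are electronic energies in the gas phase. This step's reaction energy is -45.8 kcal/mol at B3LYP-D3(BJ)/def2-SVP and -43.6 kcal/mol at B3LYP-D3(BJ)/def2-TZVP: the reaction energy shifts by +2.2 kcal/mol. For this class (792 counted steps), shifts run from +2.7 kcal/mol to +4.7 kcal/mol in eight cases of ten, with a median of +3.6 kcal/mol; this step is among those counted and lies under that span. Given a further step of the class, add 3.6 kcal/mol to the value at B3LYP-D3(BJ)/def2-SVP, and the result estimates that step's reaction energy at B3LYP-D3(BJ)/def2-TZVP, allowing 1.1 kcal/mol, that span's farthest reach from its median; what the margin covers is the shift's spread among the counted steps, not the error of either level. This step by the rule: -45.8 kcal/mol plus 3.6 kcal/mol comes to -42.2 kcal/mol; at B3LYP-D3(BJ)/def2-TZVP the calculation gives -43.6 kcal/mol; the two values lie 1.4 kcal/mol apart, outside the margin. For steps of this kind the more reliable ωB97M-V/def2-TZVP puts the reaction energy about 11 kcal/mol lower than B3LYP-D3(BJ)/def2-TZVP does, which would make it about -55 kcal/mol for this step.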